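The bonds to make and to break come straight off the drawing: `CC(=O)/[CH:3]=[CH:8]/[CH:4]=[CH2:9].CCOC[CH:2]=[O:6]>>CCOC[C@@H:2]1[CH2:9][CH:4]=[CH:8][C@@H:3](C(C)=O)[O:6]1`. Two new bonds form: C9-C2 ties the methylene end of the diene to the aldehyde carbon, and C3-O6 ties the aldehyde oxygen to the carbon carrying the acetyl group. Nothing comes apart completely. C2-O6 drops to a single bond, C9-C4 drops to a single bond and C8-C3 drops to a single bond, while C4-C8 rises to a double bond. The product is a six-membered ring containing O6, with the ethoxymethyl group on C2 and the acetyl group on C3.

As drawn, from left to right, this step is a hetero-Diels-Alder reaction of a diene with a heterodienophile.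

Looking at a step like this, I want to know what it costs to get over the top. The saddle point, exo and with the acetyl carbonyl s-cis to the reacting double bond beside it, with the reacting atoms in a ring of six atoms, and the minima on both sides were optimised at B3LYP-D3(BJ)/def2-SVP in the gas phase. Every other level here is a single point on those geometries. How high is the barrier at the geometry's own level? How far does that number differ at each of the other levels? And what becomes of the reaction energy?

To fix the terms, what follows is electronic energy at B3LYP-D3(BJ)/def2-SVP in the gas phase, with each barrier counted from the separated molecules, wherever nothing else is named.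

Two of the other levels change the basis set alone. From B3LYP-D3(BJ)/def2-SVP to B3LYP-D3(BJ)/6-31G(d)//B3LYP-D3(BJ)/def2-SVP the barrier, counted from the separated molecules, moves by 0.2 kcal/mol: the two values count as about the same; both barriers are in electronic energy in the gas phase. Then, from B3LYP-D3(BJ)/def2-SVP to B3LYP-D3(BJ)/def2-TZVP//B3LYP-D3(BJ)/def2-SVP the barrier, counted from the separated molecules, rises by 6.0 kcal/mol; both barriers are in electronic energy in the gas phase.

The other three levels change both the method and the basis set, so take them one at a time. For the first of them, from B3LYP-D3(BJ)/def2-SVP to M06-2X/6-311+G(d,p)//B3LYP-D3(BJ)/def2-SVP the barrier, counted from the separated molecules, rises by 5.6 kcal/mol; both barriers are in electronic energy in the gas phase. For the second, from B3LYP-D3(BJ)/def2-SVP to ωB97M-V/def2-TZVP//B3LYP-D3(BJ)/def2-SVP the barrier, counted from the separated molecules, rises by 7.1 kcal/mol; both barriers are in electronic energy in the gas phase. For the third, from B3LYP-D3(BJ)/def2-SVP to ωB97X-D/6-311+G(d,p)//B3LYP-D3(BJ)/def2-SVP the barrier, counted from the separated molecules, rises by 6.9 kcal/mol; both barriers are in electronic energy in the gas phase.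

A barrier in a paper is always a barrier at some level, so what are the heights themselves, taken in that same order?

The barrier in electronic energy above the separated molecules in the gas phase, always with the saddle point and the minima on both sides as optimised at B3LYP-D3(BJ)/def2-SVP, comes to 18.5 kcal/mol at B3LYP-D3(BJ)/def2-SVP, 18.3 kcal/mol at B3LYP-D3(BJ)/6-31G(d), 24.5 kcal/mol at B3LYP-D3(BJ)/def2-TZVP, 24.1 kcal/mol at M06-2X/6-311+G(d,p), 25.6 kcal/mol at ωB97M-V/def2-TZVP and 25.4 kcal/mol at ωB97X-D/6-311+G(d,p).

Now the product side, again level by level. The geometry's own level gives a reaction energy of -25.2 kcal/mol between the separate, relaxed molecules of the two sides, in electronic energy at B3LYP-D3(BJ)/def2-SVP in the gas phase. The two changes of basis set give a reaction energy of -23.9 kcal/mol between the separate, relaxed molecules of the two sides, in electronic energy at B3LYP-D3(BJ)/6-31G(d)//B3LYP-D3(BJ)/def2-SVP in the gas phase and a reaction energy of -16.7 kcal/mol between the separate, relaxed molecules of the two sides, in electronic energy at B3LYP-D3(BJ)/def2-TZVP//B3LYP-D3(BJ)/def2-SVP in the gas phase. The remaining three levels give a reaction energy of -27.3 kcal/mol between the separate, relaxed molecules of the two sides, in electronic energy at M06-2X/6-311+G(d,p)//B3LYP-D3(BJ)/def2-SVP in the gas phase, a reaction energy of -26.2 kcal/mol between the separate, relaxed molecules of the two sides, in electronic energy at ωB97M-V/def2-TZVP//B3LYP-D3(BJ)/def2-SVP in the gas phase and a reaction energy of -24.7 kcal/mol between the separate, relaxed molecules of the two sides, in electronic energy at ωB97X-D/6-311+G(d,p)//B3LYP-D3(BJ)/def2-SVP in the gas phase.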